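A: In `C(=N/C[C:9](C)C)(/c1csc(N)n1)C(N[C@@H]1C(=O)N([C@H]1C)S(=O)(O)=O)=O.[CH:5](C#N)=[CH2:3]>>OS(=O)(=O)N1C(=O)[C@H]([C@@H]1C)NC(=O)/C(c1csc(n1)N)=N/C[C:9](C)(C)[CH2:3][CH:5]C#N`, C9 is drawn as a carbon radical with three carbon neighbours: two methyl groups and a methylene group bound to the imine nitrogen. C3 is the unsubstituted methylene end of the alkene, and C5 bears the cyano group and one hydrogen.

B: What about the rest of the substrate?

A: Elsewhere it holds a four-membered lactam ring with a sulfonic acid group on its nitrogen and a thiazole ring with an amino group. None of their bonds changes as drawn.

B: And at the reacting atoms?

A: C9-C3 forms, and C3-C5 falls to a single bond. Nothing breaks as drawn. In the product the radical centre is drawn on C5, beside the cyano group.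

A: As drawn, the step is an addition of a carbon radical to an alkene bearing an acceptor group.

B: Then three questions stay open. How far apart are C9 and C3 at the transition state? How much has the alkene bond stretched there? And how high is the barrier?

A: For the new bond, the calculation finds a C9-C3 separation of 2.35 Å at the saddle, next to C9-C3 measuring 1.55 Å at the path's end.

B: And the alkene bond?

A: Here the optimised structures give a C3-C5 separation of 1.33 Å at the path's reactant end, C3-C5 measuring 1.35 Å at the transition state and C3-C5 measuring 1.49 Å at the path's end.

B: Now the energies. What is their basis?

A: For this step, the measure is gas-phase electronic energy, from the two partners' complex. OrbMol v2 (a neural network potential) produced both geometries and energies.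

B: How high is the climb?

A: This addition comes out with a barrier that comes to 2.6 kcal/mol. Only one starting arrangement and conformer of the partners was followed.

B: Where does the step finish?

A: The calculation closes the step with a -27.8 kcal/mol reaction energy from the first minimum to the last. The potential imitates ωB97M-V in def2-TZVPD. The drawing leaves out a hydrogen bond from a hydroxyl hydrogen of the substrate to a nitrile nitrogen of the acrylonitrile, present at all three points.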